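Which groups sit on the reacting atoms of `C1CC(/[CH:8]=[CH:5]\[CH2:3][SiH3:4])C1>>C1CC([C@@H:8]([SiH3:4])[CH:5]=[CH2:3])C1`? In the reactant `[SiH3:4][CH2:3]/[CH:5]=[CH:8]\C1CCC1`, C3 is a methylene carbon and carries the silyl group, Si4 with its three hydrogens. C5 carries one hydrogen; it is joined to C3 by a single bond and to C8 by a double bond. C8 carries one hydrogen and the cyclobutyl group.

And on the other side of the arrow? In the product `[CH2:3]=[CH:5][C@H:8]([SiH3:4])C1CCC1`, C3 is a terminal methylene carbon, joined to C5 by a double bond. C5 still carries one hydrogen. C8 now bears four different groups: its hydrogen, the cyclobutyl group, the silyl group and C5. The cyclobutyl group is a ring of four carbon atoms, and it is drawn with the same bonds on both sides of the arrow.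

The step drawn here, read from left to right, is a 1,3-silyl shift of an allylsilane.

Which bonds change? Si4-C8 forms. Si4-C3 breaks. C3-C5 rises to a double bond. C5-C8 drops to a single bond. These four bonds are all that the drawn structures ask for.

Do any hydrogens change places? None does. Si4 has three hydrogens in both structures, C3 has two, C5 has one and C8 has one. Reactant and product are therefore isomers, and they differ in where the silyl group is attached and where the carbon-carbon double bond lies.

How are the two ends of the shift related? The three carbons C3, C5 and C8 form an unbranched chain in both structures, with C5 in the middle. In the reactant, silicon stands on one end of that chain and the double bond lies at the other end. In the product, silicon stands on C8 and the double bond lies at C3. The cyclobutyl group stays on C8 throughout, so silicon arrives at the carbon that bears the ring.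

A path followed from the saddle point down to both ends joins these two structures. What remains to be asked is how high that saddle point stands, how far the bonds to silicon have come there, and where this step stands among its like.

Energies are electronic, at B3LYP-D3(BJ)/def2-SVP in the gas phase, counted from the minimum at the reactant end of the path; how far a bond has come means the share made of its change in Wiberg bond order between the path's two ends. 51.3 kcal/mol is the barrier, +2.7 kcal/mol the reaction energy. At the saddle point Si4-C8 measures 2.35 Å (bond order 0.25) and Si4-C3 measures 2.35 Å (bond order 0.26). There the two forming and breaking bonds have come 50% of their way on the mean; in its class, 45 steps computed alike, the median is 52% and eight of ten lie between 50% and 54%: this step lies at the lower edge of that span, within a point of its end. Of these steps the half with a reaction energy of +4.2 kcal/mol or under has its saddle points at a median of 51%, the other half at 53%: in this class the bonds have come less far at the saddle points of the less uphill steps; this step is of the less uphill half. Three classes, computed alike and ordered by their median reaction energies, each with that median and, behind it, the median of how far the bonds have come at its saddle points: 248 steps of the kind a 1,3-dipolar cycloaddition of a diazo compound to an alkyne: -44.2 kcal/mol, 26%; 162 steps of the kind a [3,3]-sigmatropic rearrangement of an allylic cyanate or thiocyanate to an isocyanate or isothiocyanate: -29.8 kcal/mol, 38%; this step's own class, 45 steps: +4.2 kcal/mol, 52%. Over the steps of this step's class the bond in Si4-C8's place is the further along at the saddle point in 0 of every 100, the one in Si4-C3's place in 100; in 0 the two are level or no call can be made; in this step Si4-C3 is the further along. In this step's class the bonds have come within 2 points of the class's median in eight of ten or more of the steps: so much to allow for on a next step of the class; less far the less uphill that next step is.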